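On seeing the structures, the forecaster thought of a dipolar addition in which a three-atom unit closes onto a carbon-carbon double bond. The drawn reaction is `[CH:5]#[N+:3][NH-:1].C[C:8](CO)=[CH2:6]>>C[C@:8]1(CO)[CH:5]=[N:3][NH:1][CH2:6]1`, and partner A is `[CH:5]#[N+:3][NH-:1]`, which bears N1, N3 and C5, and partner B is `[CH2:6]=[C:8](C)CO`, which bears C6 and C8. In partner A the carbon C5 and the nitrogen N1 stand at the two ends of the chain, with N3 between them. In partner B the carbon C6 is a methylene end, while C8 carries a methyl group and a hydroxymethyl group. Two bonds form, C5-C8 and N1-C6, and the product `C[C@:8]1(CO)[CH:5]=[N:3][NH:1][CH2:6]1` holds a ring of five atoms in which C8 has four different neighbours.

The forecaster reasoned that the methylene end of the alkene should be the easier one to reach. It reasoned that the bond from the nitrogen end to that carbon would therefore be the tighter contact at the saddle point. The bond from the carbon end of the chain to the substituted alkene carbon was expected to stay wider open, since the forecaster judged that the two substituents there would keep the incoming carbon at a distance. On the energy, the forecaster argued that the three-atom partner should be a high-lying species and that ring closure should release a great deal of energy. From this it inferred that the saddle point would come early on the path, and that both new contacts would still be long there. The forecaster concluded that the climb from the weak complex of the two molecules should lie in the range it thought usual for easy additions of this kind.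

The geometry comes before the energies. At the optimised saddle point the reacting atoms form a ring of five atoms, and the carbon-carbon contact appears as C5-C8 at 2.30 Å at the transition state; the forecast of 2.50 Å for C5-C8 came out 0.20 Å too long. The other contact of the ring is found with N1-C6 at 2.40 Å. The forecast of 2.20 Å for N1-C6 came out 0.20 Å too short. For reference, the closed ring has C5-C8 at 1.52 Å at the product end of the path and N1-C6 at 1.47 Å.

How far have the bonds changed at this point? Here bond orders are Wiberg bond orders in the IAO basis, at B3LYP-D3(BJ)/def2-SVP. By that count C5-C8 has covered 26% of the way to its product bond order at the transition state, and N1-C6 has covered 24% of the way to its product bond order. The double bond of partner B stands at a C8-C6 bond order of 1.63. Regarding the place of the saddle point on the path, the blind forecast that the transition state would be early holds: the transition state is early.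

What remains is the height of the climb. For what comes next, energies are given in electronic energy with zero-point energy at ωB97M-V/def2-TZVP//B3LYP-D3(BJ)/def2-SVP in the gas phase, unless something else is named, and a barrier is counted from the complex of the two partners. Ring closure comes with a reaction energy of -57.1 kcal/mol in electronic energy with zero-point energy between the minima at the two ends of the path at ωB97M-V/def2-TZVP//B3LYP-D3(BJ)/def2-SVP in the gas phase. The calculation finds a barrier in electronic energy with zero-point energy above the complex of the two partners at ωB97M-V/def2-TZVP//B3LYP-D3(BJ)/def2-SVP in the gas phase that comes to 14.2 kcal/mol. Against this number, the blind forecast of 8.0 kcal/mol for the barrier in electronic energy with zero-point energy above the complex of the two partners at ωB97M-V/def2-TZVP//B3LYP-D3(BJ)/def2-SVP in the gas phase came out 6.2 kcal/mol too low.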